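`C1CO[B:3]([CH2:2][CH:1]=[CH2:6])O1.C=C[CH:5]=[O:7]`

The boron B3 of `[CH2:6]=[CH:1][CH2:2][B:3]1OCCO1` sits in a five-membered ring with two oxygens, and its third bond goes to the methylene carbon C2 of an allyl group. C2 is joined to C1, and C1 is doubly bonded to the terminal methylene carbon C6, which carries no substituent. The carbonyl carbon C5 of `C=C[CH:5]=[O:7]` bears the oxygen O7, one hydrogen and a vinyl group.

Which bonds have to change? C6-C5 forms, B3-O7 forms and C2-B3 breaks. C1-C2 rises to a double bond, C6-C1 drops to a single bond and O7-C5 drops to a single bond. The whole change is `C1CO[B:3]([CH2:2][CH:1]=[CH2:6])O1.C=C[CH:5]=[O:7]>>C=C[C@@H:5]([CH2:6][CH:1]=[CH2:2])[O:7][B:3]1OCCO1`. In the product `[CH2:2]=[CH:1][CH2:6][C@H:5](C=C)[O:7][B:3]1OCCO1`, C5 carries the vinyl group, the new allyl chain and O7, and O7 is bonded to the boron, which keeps its five-membered ring.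

Where, then, is the fork? It lies in none of these bonds, for both paths make and break the same ones. On both, the reacting atoms form a ring of six atoms, running C6, C5, O7, B3, C2 and C1. The two paths go by the shape of that ring at the transition state: chair on one, boat on the other.

Which shape should have the lower barrier? The forecaster reasoned that the chair would keep the forming C6-C5 and B3-O7 bonds staggered. In the forecaster's view the allyl system should stay close to planar in the chair. It reasoned that the boat would force eclipsing and a flagpole contact between the hydrogens on C1 and C5, but it was mistaken about that contact: flagpole positions lie opposite each other in the ring, whereas C1 and C5 are both next to C6. The forecaster thought that the boat would misalign the allyl system as well. The forecaster argued that a tight ring would sharpen the penalty for the boat. The forecaster expected that the chair path would have the lower barrier. The forecaster guessed a figure for the gap too.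

What follows is electronic energy at ωB97M-V/def2-TZVP on geometries from B3LYP-D3(BJ)/def2-SVP in the gas phase wherever nothing else is named, with each barrier counted from the separated molecules. The blind forecast that the chair path would have the lower barrier holds: the barrier in electronic energy above the separated molecules at ωB97M-V/def2-TZVP//B3LYP-D3(BJ)/def2-SVP in the gas phase on the chair path, 5.2 kcal/mol, is lower than that on the boat path, 15.0 kcal/mol. As to the size of the gap, the blind forecast of 6.0 kcal/mol for the gap by which the chair path would lie below the other, both barriers taken in electronic energy above the separated molecules at ωB97M-V/def2-TZVP//B3LYP-D3(BJ)/def2-SVP in the gas phase, came out 3.8 kcal/mol too small. In the calculation, the barrier in electronic energy above the separated molecules at ωB97M-V/def2-TZVP//B3LYP-D3(BJ)/def2-SVP in the gas phase of the chair path lies 9.8 kcal/mol below that of the boat path, and the chair path is favoured over the boat path, of the paths computed.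

How do the two end points compare? The reaction energy in electronic energy between the separate, relaxed molecules of the two sides at ωB97M-V/def2-TZVP//B3LYP-D3(BJ)/def2-SVP in the gas phase on the boat path, -39.2 kcal/mol, and that on the chair path, -39.3 kcal/mol, are about the same.

What does the ring look like at each saddle point? Bond orders are Wiberg bond orders in the IAO basis, at B3LYP-D3(BJ)/def2-SVP. The transition state is central in both paths, and the two paths are about the same in the C6-C5 distance, the B3-O7 distance, the share of its change in bond order that C6-C5 has made and the share of its change in bond order that B3-O7 has made, all at the transition state. The optimised chair structure has lengths of 2.23 Å for C6-C5 and 1.52 Å for B3-O7 and 1.75 Å for C2-B3 at the chair transition state. Its boat counterpart has lengths of 2.25 Å for C6-C5 and 1.50 Å for B3-O7 and 1.82 Å for C2-B3 at the boat transition state.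

How far has each bond come on the chair path? At the chair transition state, B3-O7 is further along than C6-C5, and C6-C5 and C2-B3 are about equally far along at the chair transition state. In figures, C2-B3 has covered 33% of the way to its product bond order at the chair transition state.

And on the boat path? At the boat transition state, C6-C5 is less advanced than B3-O7, and C2-B3 and C6-C5 are about equally far along at the boat transition state. In figures, C2-B3 has covered 38% of the way to its product bond order at the boat transition state.

One more comparison of barriers remains: the barrier in electronic energy above the separated molecules at B3LYP-D3(BJ)/def2-SVP in the gas phase on the boat path, 7.4 kcal/mol, is higher than that on the chair path, -0.9 kcal/mol.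

The breaking bond comes next: C2-B3 at the chair transition state, 1.75 Å, is shorter than that bond at the boat transition state, 1.82 Å. Does the C2-B3 distance at the transition state go along with the barrier here? In this pair the lower barrier in electronic energy above the separated molecules at ωB97M-V/def2-TZVP//B3LYP-D3(BJ)/def2-SVP in the gas phase goes with the shorter C2-B3 distance at the transition state.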